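`NC(C1[O:2][CH:5]1[CH3:9])[CH:6]=[O:4]`

Two bonds have to be made, C6-O2 and O4-H9, and two have to be broken, C9-H9 and C5-O2. The reactant `NC(C1[O:2][CH:5]1[CH3:9])[CH:6]=[O:4]` holds a three-membered ring in which O2 bridges C5 and the neighbouring ring carbon; C5 carries the methyl carbon C9 with the hydrogen H9, and the side chain ends in the aldehyde group of C6 and O4. In the product `NC1C([CH:5]=[CH2:9])[O:2][CH:6]1[OH:4]` O2 is bound to C6 and sits in a four-membered ring, O4 carries the former H9 as a hydroxyl group, C6-O4 drops to a single bond, and C5-C9 rises to a double bond, a vinyl group outside the new ring. At the saddle point the reacting atoms O2, C5, C9, H9, O4 and C6 form a ring of six atoms. The saddle point and the minima on both sides of it were optimised at B3LYP-D3(BJ)/def2-SVP in the gas phase. How high is the barrier for opening one small ring and closing another while a hydrogen changes its place, and how does the energy of the product compare with that of the reactant? A convention for the energies comes before the answer: barriers are counted from the minimum at the reactant end of the path; unless something else is named they are given in electronic energy, in the gas phase, at B3LYP-D3(BJ)/def2-SVP. For the step as optimised the calculation yields a barrier in electronic energy above the minimum at the reactant end of the path at B3LYP-D3(BJ)/def2-SVP in the gas phase that comes to 54.6 kcal/mol. Between the ends of the path lies a 1.6 kcal/mol reaction energy in electronic energy between the minima at the two ends of the path at B3LYP-D3(BJ)/def2-SVP in the gas phase. What does the dispersion term contribute to this number? With that term left out, the same structures have a barrier in electronic energy above the minimum at the reactant end of the path at B3LYP/def2-SVP//B3LYP-D3(BJ)/def2-SVP in the gas phase that comes to 56.3 kcal/mol. Accordingly, at B3LYP-D3(BJ)/def2-SVP, in electronic energy, the D3(BJ) dispersion term lowers the barrier, counted from the minimum at the reactant end of the path, by 1.7 kcal/mol. What do the levels with the triple-zeta basis set give on these structures? The single points at the next level show a barrier in electronic energy above the minimum at the reactant end of the path at M06-2X/def2-TZVP//B3LYP-D3(BJ)/def2-SVP in the gas phase that comes to 64.3 kcal/mol, beside a 0.5 kcal/mol reaction energy in electronic energy between the minima at the two ends of the path at M06-2X/def2-TZVP//B3LYP-D3(BJ)/def2-SVP in the gas phase. As for the shift, set against B3LYP-D3(BJ)/def2-SVP, M06-2X/def2-TZVP//B3LYP-D3(BJ)/def2-SVP raises the barrier, counted from the minimum at the reactant end of the path, by 9.6 kcal/mol, both in electronic energy in the gas phase. The remaining level has a barrier in electronic energy above the minimum at the reactant end of the path at ωB97M-V/def2-TZVP//B3LYP-D3(BJ)/def2-SVP in the gas phase that comes to 59.4 kcal/mol, and with it a -0.5 kcal/mol reaction energy in electronic energy between the minima at the two ends of the path at ωB97M-V/def2-TZVP//B3LYP-D3(BJ)/def2-SVP in the gas phase. Here, set against B3LYP-D3(BJ)/def2-SVP, ωB97M-V/def2-TZVP//B3LYP-D3(BJ)/def2-SVP raises the barrier, counted from the minimum at the reactant end of the path, by 4.8 kcal/mol, both in electronic energy in the gas phase.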